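Here is the scheme, and the first thought comes straight from it: `c1[c:1]([c:4](c(=O)c(cc1CN1CCCCC1)CN1CCCCC1)[O-:8])CN1CCCCC1.C=C[CH2:5][Br:2]>>C(c1cc(c([c:4]([O:8][CH2:5]C=C)[c:1](c1)CN1CCCCC1)=O)CN1CCCCC1)N1CCCCC1.[Br-:2]`. The forecaster pictured O8 attacking C5 from the back side, and it pictured bromide leaving as the carbon-bromine bond stretched. The forecaster reasoned that the charge on O8 would be shared with the ring carbonyl oxygen and the seven-membered ring. It judged that such an anion should be a weak nucleophile, less reactive than a simple alkoxide. The forecaster expected the neighbouring vinyl group to help through overlap of its pi system with C5. It thought that this overlap should bring the barrier under that of a saturated primary bromide. The forecaster assumed that C5 would be open to attack. It reasoned that a weak nucleophile should give a fairly central transition state. From all this the forecaster guessed one value for the free-energy barrier. It guessed one length for the forming O8-C5 bond, and it guessed another for the stretched C5-Br2 bond.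

Now the drawing itself, read plainly. The substrate has a seven-membered carbon ring with three side chains, each a methylene joined to the nitrogen of a six-membered ring. O8 carries the negative charge as drawn and sits on C4. The allyl bromide holds its bromine on C5, next to the vinyl group. O8-C5 forms and C5-Br2 breaks. In kind, the step is a halide displacement at carbon by an aryloxide.

The energies and coordinates were taken from OrbMol v2, a neural network potential. For the energies, the zero is the two partners' complex, with gas-phase free energy (1 atm, 298 K, low modes treated after Grimme), save where noted. The step costs an 18.7 kcal/mol barrier, and the blind guess of 15.0 kcal/mol for the barrier was 3.7 kcal/mol too low. The path was followed from one initial conformer.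

Charges and Wiberg bond orders are from GFN2-xTB. On those terms the two bonds drawn as changing appear as O8-C5 with a bond order of 0.37 at the saddle and C5-Br2 with a bond order of 0.35. The bond orders reach beyond them, with C4-O8 with a bond order of 1.37 and C1-C4 with a bond order of 1.33. Charge shifts between the partners too: the substrate has given up charge at the transition state, and the allyl bromide has taken up charge at the saddle point.

Now the lengths. The new bond shows O8-C5 measuring 1.46 Å at the product end and O8-C5 at 1.94 Å in the transition state. The forecast of 2.00 Å for O8-C5 was 0.06 Å too long. The breaking bond shows a C5-Br2 separation of 1.98 Å in the path's first minimum and C5-Br2 at 2.62 Å in the transition structure. The guess of 2.38 Å for C5-Br2 ended up 0.24 Å too short. The potential was fitted to ωB97M-V with def2-TZVPD.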